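The bonds that have to be made and broken in `CC1(C)[C:8](=O)[CH:1]1[CH:5]1C=[C:6]1C>>CC1(C)[C:8](=O)[C:6](C)=C[CH:5]=[CH:1]1` are these: C8-C6 forms, and C1-C8 and C5-C6 break. By its class are meant the steps of two public data sets, computed anew, that share its pattern of bonds formed, broken and changed in order between the same elements.

What are you looking at on the starting side? The reactant, `C[C:6]1=C[CH:5]1[CH:1]1[C:8](=O)C1(C)C`, holds two three-membered rings, and C1-C5 is the single bond joining them. One ring is a cyclopropanone. In it, C8 carries the carbonyl oxygen, C1 carries one hydrogen and the link to the other ring, and the third ring atom carries two methyl groups. The other ring is a cyclopropene. In it, C5 carries one hydrogen, C6 carries a methyl group, and the third ring atom carries one hydrogen and is joined to C6 by the ring's double bond.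

Where do you find the two bonds that break? You find one in each ring. C1-C8 lies in the cyclopropanone, between the carbonyl carbon and the ring atom bearing the link. C5-C6 lies in the cyclopropene, between the two atoms of that ring that carry the link and the methyl group. Follow the chain from C8 through C1 and C5 to C6, and you see that the new bond joins the two ends of that chain. At the saddle point the reacting atoms form a ring of four atoms.

And what do you have at the end? The product, `C[C:6]1=C[CH:5]=[CH:1]C(C)(C)[C:8]1=O`, is a cyclohexadienone with one six-membered ring. C8-C6 is the new bond, and C8 now stands between the dimethyl carbon and C6, which keeps its methyl group. C1-C5 rises to a double bond, and C1 and C5 each bear one hydrogen.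

Geometries from B3LYP-D3(BJ)/def2-SVP; on them electronic energies in the gas phase, barriers from the minimum at the reactant end of the path. The barrier of this step: 42.3 kcal/mol at B3LYP/def2-SVP; 40.3 kcal/mol at B3LYP-D3(BJ)/def2-SVP; the move, -2.0 kcal/mol. The 413 steps of its class computed alike show -0.5 kcal/mol in the median for that change, eight of ten between -1.3 kcal/mol and +0.1 kcal/mol: this step lies under the lower end of that span. The class's median move, -0.5 kcal/mol, is small: what counts on a next step of this class computed alike is the allowance: the barrier at B3LYP/def2-SVP with the median added came within 0.8 kcal/mol of the barrier at B3LYP-D3(BJ)/def2-SVP in eight of ten or more of these steps. For this step the sum did not come within the allowance: 41.8 kcal/mol, 1.5 kcal/mol from its barrier at B3LYP-D3(BJ)/def2-SVP; with nothing added the two barriers lie 2.0 kcal/mol apart; this step is one of the 413 steps counted.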